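Start with the drawing, and ask which groups sit on or next to the reacting atoms: `Fc1ccccc1/[CH:2]=[CH:6]/[CH2:4][O:1][CH:3]=[CH2:9]>>Fc1ccccc1[C@@H:2]([CH2:9][CH:3]=[O:1])[CH:6]=[CH2:4]`. What do you see on the left? C2 carries a benzene ring with a fluorine on the ring carbon next to the point of attachment, and C2 is double-bonded to C6. C6 is joined to the methylene carbon C4, and C4 is bonded to the ether oxygen O1. On the other side of O1 stands C3, double-bonded to the terminal methylene carbon C9. So you are looking at a chain of six atoms, C2, C6, C4, O1, C3 and C9, with a carbon-carbon double bond at each end and the oxygen in the interior.

What does the right side show you? C9 is now attached to C2, so C9-C2 forms and joins the two ends of that chain. O1-C4 breaks, and it is the middle bond of the chain. C3-O1 rises to a double bond, which gives an aldehyde group. C4-C6 rises to a double bond, which gives a terminal vinyl group. C9-C3 and C6-C2 each drop to a single bond. The fluorinated ring stays as drawn on both sides, and C2 keeps its hydrogen. C2 now carries four different groups: the ring, that hydrogen, the vinyl group and the chain leading to the aldehyde. What shape does the calculation find for the crossing? At the saddle point the reacting atoms form a ring of six atoms, a chair.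

No structure was relaxed in a solvent: each number there rests on single points at the gas-phase geometries and is set against the gas phase; energies are electronic, at B3LYP-D3(BJ)/def2-SVP, the barrier counted from the minimum at the reactant end of the path; 0.5 kcal/mol or less counts as about the same. For this chair the calculation finds a barrier of 25.7 kcal/mol in the gas phase. The conductor-like model lowers the barrier by 0.9 kcal/mol in acetonitrile and lowers it by 0.5 kcal/mol in toluene: the second counts as about the same as in the gas phase. SMD lowers the barrier by 0.4 kcal/mol in acetonitrile and lowers it by 0.2 kcal/mol in toluene: both count as about the same as in the gas phase. For each solvent the two continuum models, the conductor-like one and SMD, give barriers within 0.5 kcal/mol of each other. By charge is meant the IAO charge. The labelled atoms are the six of the chain, C2, C6, C4, O1, C3 and C9: at them C9-C2 forms, O1-C4 breaks, C3-O1 and C4-C6 rise to double bonds, and C9-C3 and C6-C2 drop to single bonds. The labelled atoms bear 0.18 e more charge, whatever its sign, at the transition state than at the reactant end of the path. In every 100 steps computed alike whose labelled atoms bear over 0.10 e more charge, signs aside, at the transition state, acetonitrile in the conductor-like model lowers the barrier in 64, raises it in 16 and leaves it about the same in 20: this step belongs to the 64 with the lower barrier; in SMD acetonitrile leaves this step's barrier about the same.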